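`Br/[CH:5]=[CH:6]/[CH:3]=[CH2:7].CCC(=O)[C:1](C)=[CH2:4]`

Let us begin with the ring of six atoms in which the bonds change, C1, C4, C7, C3, C6 and C5, and write the whole step on the board: `Br/[CH:5]=[CH:6]/[CH:3]=[CH2:7].CCC(=O)[C:1](C)=[CH2:4]>>CCC(=O)[C@:1]1(C)[C@H:5](Br)[CH:6]=[CH:3][CH2:7][CH2:4]1`. As drawn, from left to right, this step is a Diels-Alder reaction. C5, C6, C3 and C7 come from one partner, and C1 and C4 come from the other. Bromine stands on C5, while C1 carries a methyl group and the propanoyl group. We draw a new bond between C7 and C4 and another between C5 and C1. C3-C6 gains double-bond character, and C7-C3, C6-C5 and C4-C1 each drop to a single bond. The transition state we have in front of us is endo, with the carbonyl of the propanoyl group s-cis to the reacting C4-C1 double bond.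

Now, what do we mean when we say "the barrier" of this one saddle point? From which starting point do we count it, and what happens to the number when we change the method or the surroundings? We need a convention for the first number: here the level is ωB97M-V/def2-TZVP//B3LYP-D3(BJ)/def2-SVP in the gas phase, energies are told in electronic energy and a barrier is measured from the separated molecules, save where something else is named. On that footing the climb comes out as a barrier of 17.1 kcal/mol at ωB97M-V/def2-TZVP//B3LYP-D3(BJ)/def2-SVP in the gas phase, in electronic energy, above the separated molecules.

The two partners also form a complex, and we can count from that minimum as well. The same saddle point then stands at a barrier of 19.6 kcal/mol at ωB97M-V/def2-TZVP//B3LYP-D3(BJ)/def2-SVP in the gas phase, in electronic energy, above the complex of the two partners. How far apart do the two starting points lie? Counted from the complex of the two partners the barrier in electronic energy at B3LYP-D3(BJ)/def2-SVP in the gas phase is 4.3 kcal/mol higher than counted from the separated molecules. Keep basis-set superposition in mind: with a double-zeta basis, partners that sit close use each other's basis functions, so the complex and the saddle point both come out a few kcal/mol too low relative to the separated molecules.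

Next we leave every geometry alone and change only the method that evaluates the energy. Here are the values side by side: with the saddle point and the minima on both sides kept as optimised at B3LYP-D3(BJ)/def2-SVP, the barrier in electronic energy above the separated molecules in the gas phase comes to 8.8 kcal/mol at B3LYP-D3(BJ)/def2-SVP, 13.6 kcal/mol at B3LYP-D3(BJ)/def2-TZVP, 16.5 kcal/mol at M06-2X/def2-TZVP, 17.5 kcal/mol at ωB97X-D/def2-TZVP and 17.1 kcal/mol at ωB97M-V/def2-TZVP. We take the shifts one at a time. With B3LYP-D3(BJ)/def2-SVP as the reference, B3LYP-D3(BJ)/def2-TZVP//B3LYP-D3(BJ)/def2-SVP gives a barrier, counted from the separated molecules, that is 4.8 kcal/mol higher, in electronic energy in the gas phase. Next, with B3LYP-D3(BJ)/def2-SVP as the reference, M06-2X/def2-TZVP//B3LYP-D3(BJ)/def2-SVP gives a barrier, counted from the separated molecules, that is 7.7 kcal/mol higher, in electronic energy in the gas phase. Then, with B3LYP-D3(BJ)/def2-SVP as the reference, ωB97X-D/def2-TZVP//B3LYP-D3(BJ)/def2-SVP gives a barrier, counted from the separated molecules, that is 8.7 kcal/mol higher, in electronic energy in the gas phase.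

Last come the surroundings, with two continuum models for each of two solvents. At B3LYP-D3(BJ)/def2-SVP, in electronic energy, a conductor-like polarizable continuum model of acetonitrile in place of the gas phase moves the barrier, counted from the separated molecules, by 0.6 kcal/mol: the two values count as about the same. Then, at B3LYP-D3(BJ)/def2-SVP, in electronic energy, the SMD (solvation model based on density) continuum model of acetonitrile in place of the gas phase moves the barrier, counted from the separated molecules, by 0.5 kcal/mol: the two values count as about the same. We turn to the second solvent. At B3LYP-D3(BJ)/def2-SVP, in electronic energy, a conductor-like polarizable continuum model of toluene in place of the gas phase moves the barrier, counted from the separated molecules, by 0.4 kcal/mol: the two values count as about the same. Then, at B3LYP-D3(BJ)/def2-SVP, in electronic energy, the SMD (solvation model based on density) continuum model of toluene in place of the gas phase moves the barrier, counted from the separated molecules, by 0.8 kcal/mol: the two values count as about the same.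

Where does the step lead? The path has a reaction energy of -37.5 kcal/mol at B3LYP-D3(BJ)/def2-SVP in the gas phase, in electronic energy, between the minima at the two ends of the path. It also has a reaction energy of -40.2 kcal/mol at ωB97M-V/def2-TZVP//B3LYP-D3(BJ)/def2-SVP in the gas phase, in electronic energy, between the minima at the two ends of the path.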